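`c1(Cl)cc(Cc2[c:3](n(nc2CC)CCO)[NH:4][C:7](=[O:6])[c:5]2[cH:1]ccnc2)cc(Cl)c1`

A pyrazole ring carries N4 at C3, and a pyridine ring carries C7 at C5. I write the whole thing down before I think about it: `c1(Cl)cc(Cc2[c:3](n(nc2CC)CCO)[NH:4][C:7](=[O:6])[c:5]2[cH:1]ccnc2)cc(Cl)c1`. The motion is a rotation about the carbon-nitrogen bond of an N-aryl amide. I walk around the link. N4 holds H4 and C3. C7 holds O6 and C5. On one flank of C3 lies a ring nitrogen with a hydroxyethyl arm. On the other flank lies a ring carbon with a dichlorobenzyl group, and an ethyl group sits further round the same ring. C1 is the ring carbon beside C5, and the pyridine nitrogen stands on the far side of the neighbouring ring carbon. I picture the pyrazole held still while the carbonyl and its pyridine swing against it. Both geometries and energies were computed with OrbMol v2 (a neural network potential). Now I ask what the drawing leaves open. Which group faces O6 at each end? Does N4 stay flat on the way up? Does C7-N4 stretch? Does the carbonyl change? Do the neighbouring bonds join in? What is the barrier, and which end lies lower?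

I take the faces first. In the starting form C3 stands on the side of O6, and in the final form H4 does. The dihedral angle O6-C7-N4-H4 is about 170° in the starting form, 60° at the top of the barrier and about 0° in the final form. The torsion O6-C7-N4-C3 is about 0° in the starting form, -60° at the top of the barrier and about 165° in the final form. At the top of the barrier C3 and H4 straddle the carbonyl plane and lean toward O6. Now I look at the nitrogen itself. In the starting form the angle sum at N4 is 359°, at the top of the barrier about 330°, in the final form 359°. In the starting form C7-N4 is 1.38 Å, at the top of the barrier 1.46 Å, in the final form 1.38 Å. At the top of the barrier C7-O6 stands at 1.20 Å; it is 1.21 Å in the starting form and 1.21 Å in the final form. I move outward along both arms. A turn about C3-N4 comes with the motion. C7-C5 turns as well on the way. The departure from flat about C7-C5 is about 30° in the starting form, about 15° at the top of the barrier and about 30° in the final form. In the starting form C7-C5 is 1.50 Å, at the top of the barrier 1.48 Å, in the final form 1.50 Å. That settles the shape for me. OrbMol v2 approximates ωB97M-V in def2-TZVPD. I turn to the cost and write it in my notebook. The zero is the starting form, with gas-phase electronic energy, if nothing else is said. I read a climb of 13.3 kcal/mol in electronic energy to the saddle point, and I write beside it 14.5 kcal/mol as the free energy of activation at 298 K and one atmosphere (Grimme's treatment of low modes). The path started from one starting conformer. End minus start is 0.2 kcal/mol in electronic energy, too little to call one the lower. In free energy at 298 K, end minus start is 1.8 kcal/mol. Only one of the two paths over the top was calculated.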